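The three-nitrogen chain of `C/[N:8]=[N+:1](\C)[N-:2]c1ccccc1Cl` carries a methyl group on N8, a second methyl group on N1 and, on N2, a phenyl ring with a chlorine on the ring carbon next to the point of attachment. As drawn, N8 is joined to N1 by a double bond, N1 bears the positive formal charge and N2 the negative one. The partner `Cl[C:3]#[CH:6]` is a terminal alkyne with a chlorine on C3 and a hydrogen on C6, the two carbons being joined by a triple bond. N8 and N2 stand at the two ends of the chain, with N1 between them, and the alkyne brings two carbons to bridge those ends. The product as drawn is `C[N:8]1[N:1](C)[N:2](c2ccccc2Cl)[CH:6]=[C:3]1Cl`. Its ring has five atoms, N8, N1, N2, C6 and C3 in that order. N8-C3 is a new bond, so the chlorine-bearing carbon stands next to N8, and N2-C6 is a new bond, so the hydrogen-bearing carbon stands next to the aryl-bearing N2. C3-C6 is a triple bond in the alkyne and a double bond in the product, and N8-N1 drops to a single bond. No formal charge remains in the product: each of the three nitrogens has three single bonds. The methyl groups, the aryl ring and the chlorine on C3 stay on the atoms that carried them, and none of their bonds is among those that change. N8-C3 and N2-C6 form in the same step, and at its transition state the reacting atoms form a ring of five atoms. How high is this saddle point?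

Each number in a solvent rests on single points at the gas-phase geometries, in electronic energy at B3LYP-D3(BJ)/def2-SVP, and is set against the gas phase; the barrier is counted from the complex of the two partners; up to 0.5 kcal/mol counts as about the same. In the calculation, this step has a barrier of 14.8 kcal/mol in the gas phase. For acetonitrile, the conductor-like model raises the barrier by 2.1 kcal/mol; SMD raises it by 1.6 kcal/mol. For toluene, the conductor-like model raises the barrier by 1.1 kcal/mol; SMD raises it by 0.4 kcal/mol: the second counts as about the same as in the gas phase. Of the two solvents in the conductor-like model, acetonitrile gives the higher barrier, by 1.0 kcal/mol.

The charges are IAO charges. The labelled atoms are the three chain nitrogens N8, N1 and N2 and the two alkyne carbons C3 and C6; at them N8-C3 and N2-C6 form, N8-N1 drops to a single bond, and C3-C6 is a double bond in the product. Signs aside, the labelled atoms bear 0.19 e less charge at the transition state than at the reactant end of the path. Of every 100 steps computed alike whose labelled atoms bear over 0.10 e less charge, signs aside, at the transition state, acetonitrile in the conductor-like model lowers the barrier in 31, leaves it about the same in 35 and raises it in 34: this step is one of the 34 with the higher barrier; in SMD acetonitrile raises this step's barrier.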